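`O=Cc1ccc([C:8]#[N+:5][S-:7])cc1.Cl[C:3]#[CH:6]`

Two bonds have to be made, C8-C6 and S7-C3, and none is drawn as breaking: `O=Cc1ccc([C:8]#[N+:5][S-:7])cc1.Cl[C:3]#[CH:6]>>O=Cc1ccc(-[c:8]2[n:5][s:7][c:3](Cl)[cH:6]2)cc1`. As drawn, from left to right, this step is a 1,3-dipolar cycloaddition of a nitrile sulfide to an alkyne. On the left, C8 stands on a benzene ring whose opposite position carries the aldehyde group, and that ring with its aldehyde group comes through as drawn. C8 is joined to N5 and N5 to S7; N5 bears the formal positive charge and S7 the formal negative one. The partner has two carbons: C6 carries the hydrogen and C3 carries the chlorine. C8-N5 and C6-C3 are drawn as triple bonds on the left. The right side holds a five-membered ring. Going round it we read C8, N5, S7, C3 and C6, with the chlorine still on C3 and the benzene ring still on C8. On the left S7 has N5 as its one neighbour; on the right it has N5 and C3. The hydrogen-bearing carbon C6 ends up beside C8, and the chlorine-bearing carbon C3 beside S7.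

Before we walk the path, a word on our numbers: unless something else is named, an energy here is an electronic energy at B3LYP-D3(BJ)/def2-SVP in the gas phase, and a barrier is counted from the complex of the two partners. The charges are IAO charges and the bond orders are of Wiberg's kind, in the IAO basis.

Our eye goes to the pairs C8-C6 and S7-C3. How do those two pairs stand on the climb? In the calculation, at 2% of the stretch of the path in which the bonds change the electronic energy at B3LYP-D3(BJ)/def2-SVP in the gas phase is 10.1 kcal/mol above the complex of the two partners, with C8-C6 at 2.58 Å (bond order 0.06), S7-C3 at 2.98 Å (0.07).

Where does the transition state lie? On the computed path, the transition state lies at 21% of the stretch of the path in which the bonds change. How far have the bond changes come at that point? Judged by how far the bond changes have come at the transition state, 18% on average (under 40% early, over 60% late), the transition state is early; the per cent of the stretch says where it lies on the way, which is another measure. And how high does the transition state stand? The climb comes out as a barrier in electronic energy above the complex of the two partners at B3LYP-D3(BJ)/def2-SVP in the gas phase that comes to 13.8 kcal/mol. Right beside it stands a barrier in electronic energy above the complex of the two partners at ωB97M-V/def2-TZVP//B3LYP-D3(BJ)/def2-SVP in the gas phase that comes to 16.2 kcal/mol. The path runs in one stage.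

Past the transition state we return to C8 and C6, and to S7 and C3. What do these atoms show at the next point we pick? The calculation finds that at 52% of the stretch of the path in which the bonds change the electronic energy at B3LYP-D3(BJ)/def2-SVP in the gas phase is 5.8 kcal/mol below the complex of the two partners, with C8-C6 at 1.87 Å (bond order 0.75), S7-C3 at 2.49 Å (0.61).

In the calculation, the point at 52% of that stretch is not the path's end: its energy stands 73.7 kcal/mol above the minimum at the product end of the path. For the step as drawn, the calculation gives a reaction energy in electronic energy between the minima at the two ends of the path at B3LYP-D3(BJ)/def2-SVP in the gas phase that comes to -79.5 kcal/mol. B3LYP-D3(BJ)/def2-SVP puts this step's reaction energy too high: on the same geometries ωB97M-V/def2-TZVP gives -87.9 kcal/mol.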